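What happens to the bonds in `CC(C)(C)/[C:4](C)=[S+:3]/[O-:1].CC(=O)[C:9]#[CH:5]>>CC(=O)[C:9]1=[CH:5][C@@:4](C)(C(C)(C)C)[S:3][O:1]1`, and how does the barrier of this step depend on the calculation behind it?

Two bonds have to be made, C4-C5 and O1-C9, and no bond has to break outright. As drawn, from left to right, this step is a 1,3-dipolar cycloaddition of a sulfine (a thiocarbonyl oxide) to an alkyne.

Take the two molecules in turn. The sulfine `CC(C)(C)/[C:4](C)=[S+:3]/[O-:1]` has a sulfur atom, S3, doubly bonded to the carbon C4 and singly bonded to the oxygen O1. S3 carries the formal positive charge and O1 the formal negative one. C4 bears a methyl group and a tert-butyl group, and it has no hydrogen. The alkyne `CC(=O)[C:9]#[CH:5]` has a triple bond that joins C5, the terminal carbon with its hydrogen, to C9, which bears an acetyl group.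

Now put the two together. The two ends of the sulfine's three-atom unit, C4 and O1, each meet one end of the alkyne: C4 bonds to C5, and O1 bonds to C9. S3 takes no new partner. In the sulfine, C4-S3 drops to a single bond. In the alkyne, the triple bond C5-C9 drops to a double bond. No atom of the methyl, tert-butyl or acetyl groups has a bond that changes.

The product `CC(=O)[C:9]1=[CH:5][C@@:4](C)(C(C)(C)C)[S:3][O:1]1` holds a new ring of five atoms, O1, S3, C4, C5 and C9, and S3 and O1 no longer carry formal charges. C4 is now a saturated carbon, drawn with a fixed configuration, bearing the methyl group, the tert-butyl group, S3 and C5. C5 keeps its hydrogen on the ring double bond, and C9 bears the acetyl group and O1.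

Geometries from B3LYP-D3(BJ)/def2-SVP; on them electronic energies in the gas phase, barriers from the separated molecules. Between B3LYP/def2-SVP and B3LYP-D3(BJ)/def2-SVP this step's barrier moves by -9.4 kcal/mol: from 19.3 kcal/mol to 9.9 kcal/mol. Over 511 steps of the class, computed alike, that change has a median of -8.9 kcal/mol; its middle eight tenths run from -10.6 kcal/mol to -6.8 kcal/mol: this step lies inside that span. In eight of ten or more of these steps the class's median, added to the barrier at B3LYP/def2-SVP, gave the barrier at B3LYP-D3(BJ)/def2-SVP to within 2.1 kcal/mol: on a next step of the class computed alike allow for that much. On this step itself 19.3 kcal/mol with the median added gives 10.4 kcal/mol, 0.5 kcal/mol from the 9.9 kcal/mol at B3LYP-D3(BJ)/def2-SVP: within that allowance. Oxidised sulfur needs a larger basis than def2-SVP. This step's barrier is better taken from ωB97M-V/def2-TZVP, which on the same geometries gives 20.8 kcal/mol.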